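`COC(=O)[C@H]1[C@@H](S(C)(=O)=O)[C@H:2]2[CH:1]=[N:6][C@:4]1(C)[N:7]=[N:5]2`

Which bonds change when this bridged adduct gives up dinitrogen, and how high is the barrier?

The two bonds that have to break are C4-N7 and N5-C2 in `COC(=O)[C@H]1[C@@H](S(C)(=O)=O)[C@H:2]2[CH:1]=[N:6][C@:4]1(C)[N:7]=[N:5]2>>COC(=O)[C@H]1[C@@H](S(C)(=O)=O)[CH:2]=[CH:1][N:6]=[C:4]1C.[N:5]#[N:7]`, and the drawing makes no bond between atoms that were apart. The step drawn here, read from left to right, is a retro-Diels-Alder loss of dinitrogen from the bridged adduct of an azine and an alkene or allene.

The reactant is a bicycle with C2 and C4 as its bridgeheads. Three bridges of two atoms each run between them: C1 and N6, joined by a double bond; N5 and N7, joined by a double bond; and two saturated ring carbons. Each ring of the bicycle has six members. C2 bears one hydrogen, C1 bears one hydrogen, and C4 bears a methyl group. The saturated carbon bonded to C2 carries a methylsulfonyl group and one hydrogen, and the saturated carbon bonded to C4 carries a methyl ester group and one hydrogen.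

With C4-N7 and N5-C2 broken, N5 and N7 leave as dinitrogen, `[N:5]#[N:7]`, and N7-N5 rises to a triple bond. What stays behind is `COC(=O)[C@@H]1[C:4](C)=[N:6][CH:1]=[CH:2][C@@H]1S(C)(=O)=O`, a single six-membered ring with N6 as its one nitrogen. In it C1-N6 drops to a single bond, C2-C1 rises to a double bond, and C4-N6 rises to a double bond. C4 now bears its methyl group beside that double bond to N6.

One level throughout, B3LYP-D3(BJ)/def2-SVP, gas phase, geometries and harmonic frequencies included; in this class one molecule passes through the saddle point; each barrier is taken from the reactant at its lowest located minimum. At absolute zero the vibrations still hold energy, the zero-point energy; its change up to the saddle point corrects the electronic barrier. -1.7 kcal/mol: that is the correction of this step, whose barrier is 5.2 kcal/mol in electronic energy and 3.5 kcal/mol with zero-point energy. The median of the corrections over 562 counted steps of this class is -1.9 kcal/mol; between -2.0 kcal/mol and -1.7 kcal/mol lie four of five; the step told here lies at the upper end of that range. A margin of 0.2 kcal/mol around the electronic barrier less 1.9 kcal/mol took in at least four in five of these steps: keep it for a further step. Checked on this step itself: 3.3 kcal/mol from the rule, 3.5 kcal/mol from the calculation, a distance of 0.2 kcal/mol, inside the margin.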